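Two new bonds must form between `CC(=O)/[CH:2]=[N+:3](/C)[O-:7]` and `CC(C)(C)[C:5]#[CH:6]`: one from C2 and one from O7, each to a carbon of the triple bond. That statement leaves open which carbon goes where, and this is the thing to pin down. C5 bears the tert-butyl group and C6 bears a hydrogen. One pairing makes C2-C5 and O7-C6, as drawn in `CC(=O)/[CH:2]=[N+:3](/C)[O-:7].CC(C)(C)[C:5]#[CH:6]>>CC(=O)[C@@H:2]1[N:3](C)[O:7][CH:6]=[C:5]1C(C)(C)C`, and leads to `CC(=O)[C@H:2]1[C:5](C(C)(C)C)=[CH:6][O:7][N:3]1C`; this is the substituted carbon at carbon path. The other pairing makes C2-C6 and O7-C5, as drawn in `CC(=O)/[CH:2]=[N+:3](/C)[O-:7].CC(C)(C)[C:5]#[CH:6]>>CC(=O)[C@@H:2]1[N:3](C)[O:7][C:5](C(C)(C)C)=[CH:6]1`, and leads to `CC(=O)[C@H]1C=C(C(C)(C)C)ON1C`; this is the substituted carbon at oxygen path.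

What do the two have in common? In each, C2 and O7 are the ends of the same chain of three atoms, with N3 in the middle, and each product holds a five-membered ring. The double bond C2-N3 drops to a single bond on both paths, and the triple bond between C5 and C6 becomes a double bond. They differ in which carbon of the triple bond meets C2 and which meets O7.

That leaves several questions. How far have the new bonds come at each transition state? Does one bond run ahead of its partner? How high is each barrier? Which atoms carry charge at the transition states, and does any of that charge go with the barrier?

Before any answer, the terms need fixing: the charges are IAO charges and the bond orders are of Wiberg's kind, in the IAO basis, at B3LYP-D3(BJ)/def2-SVP. Both saddle points share an outline: the reacting atoms form a ring of five atoms, and the carbonyl group on C2 is s-trans.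

Geometry comes next. On one side, the optimised structure has C2-C5 at 2.30 Å and O7-C6 at 2.01 Å at the transition state of the substituted carbon at carbon path. Which of those two bonds has come further? O7-C6 and C2-C5 are about equally far along at the transition state of the substituted carbon at carbon path. The rival saddle point has C2-C6 at 2.15 Å and O7-C5 at 2.17 Å at the transition state of the substituted carbon at oxygen path. Where do the two structures stand on their paths? The transition state is early in both paths.

A height needs a stated convention. Unless something else is named, barriers are counted from the separated molecules and given in electronic energy, in the gas phase, at ωB97M-V/def2-TZVP//B3LYP-D3(BJ)/def2-SVP. With that fixed, the two paths can be set side by side. From the substituted carbon at carbon path to the substituted carbon at oxygen path the barrier in electronic energy above the separated molecules at ωB97M-V/def2-TZVP//B3LYP-D3(BJ)/def2-SVP in the gas phase goes down by 3.3 kcal/mol, from 13.7 kcal/mol to 10.4 kcal/mol. The substituted carbon at oxygen path is favoured over the substituted carbon at carbon path, of the paths computed.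

A careful reader will want to test that gap. What does the method used for the geometries give for the same two barriers? The barrier in electronic energy above the separated molecules at B3LYP-D3(BJ)/def2-SVP in the gas phase on the substituted carbon at carbon path, 8.7 kcal/mol, is higher than that on the substituted carbon at oxygen path, 6.4 kcal/mol. And what of the products, once the ring has closed? The reaction energy in electronic energy between the separate, relaxed molecules of the two sides at ωB97M-V/def2-TZVP//B3LYP-D3(BJ)/def2-SVP in the gas phase on the substituted carbon at oxygen path, -52.5 kcal/mol, is lower than that on the substituted carbon at carbon path, -48.3 kcal/mol.

Still to be asked is what differs in the transition states themselves, and the charges are the place to look. Start with C2: the charge on C2 at the transition state of the substituted carbon at carbon path, -0.09 e, and that at the transition state of the substituted carbon at oxygen path, -0.08 e, are about the same. Then come the two carbons of the triple bond, where the calculation has a charge of -0.09 e on C5 at the transition state of the substituted carbon at carbon path beside a charge of -0.16 e on C6. The rival saddle point carries a charge of 0.03 e on C5 at the transition state of the substituted carbon at oxygen path beside a charge of -0.27 e on C6. O7 remains to be inspected: the charge on O7 at the transition state of the substituted carbon at oxygen path, -0.44 e, is more negative than that at the transition state of the substituted carbon at carbon path, -0.40 e. Does the charge on O7 go along with the barrier in this pair? In this pair the lower barrier in electronic energy above the separated molecules at ωB97M-V/def2-TZVP//B3LYP-D3(BJ)/def2-SVP in the gas phase goes with the more negative charge on O7 at the transition state.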